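`C/[N+:1]([CH2-:6])=[CH:3]/[C:9](C)=O.C=CC[CH:8]=[CH2:4]`

The forecaster thought that the two carbon ends around N1 would behave unlike each other. The step as drawn is `C/[N+:1]([CH2-:6])=[CH:3]/[C:9](C)=O.C=CC[CH:8]=[CH2:4]>>C=CC[C@H:8]1[C@@H:3]([C:9](C)=O)[N:1](C)[CH2:6][CH2:4]1`. The step drawn here, read from left to right, is a 1,3-dipolar cycloaddition of an azomethine ylide to an alkene. Partner A is `[CH2-:6]/[N+:1](C)=[CH:3]\[C:9](C)=O`, which bears N1, C3, C6 and C9, and partner B is `C=CC[CH:8]=[CH2:4]`, which bears C4 and C8. In partner A, N1 carries a methyl group and stands between C6, a bare methylene end, and C3, which bears the acetyl group through C9. In partner B, C4 is the terminal methylene of one double bond and C8 carries the allyl chain, and the second double bond stays untouched in the drawn product. Two new bonds form, C3-C8 and C6-C4, and the product holds N1, C3, C8, C4 and C6 in one ring.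

The forecaster reasoned that C6 would carry most of the negative charge and act as the nucleophilic end, which is probably mistaken, since the usual picture of such an ylide puts that charge mainly on C3 and the acetyl oxygen. In keeping with its premise, the forecaster reasoned that the acetyl group would draw electron density away from C3 and leave that end the less reactive one. The forecaster expected C6 to reach the terminal C4 and expected C3 to meet the substituted C8 at a later point on the path. The distance C6-C4 should therefore be clearly shorter than C3-C8 at the transition state. For the height of the barrier, the forecaster reasoned that partner B would have no activating group and would interact weakly with the filled orbital of the ylide. It also reasoned that joining two molecules would cost translational and rotational freedom and add a penalty in free energy. The forecaster concluded that a stabilised ylide and an unactivated alkene would need bond formation to progress some way before the saddle point, and that the transition state would be central.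

The calculation takes up these points one after the other, beginning with the height of the barrier. What follows is free energy (harmonic, 1 atm) at ωB97M-V/def2-TZVP on geometries from B3LYP-D3(BJ)/def2-SVP in the gas phase, with each barrier counted from the separated molecules, wherever nothing else is named. One set of structures, the saddle point and the minima on both sides as optimised at B3LYP-D3(BJ)/def2-SVP, gives a barrier in free energy (harmonic, 1 atm) above the separated molecules in the gas phase of 14.6 kcal/mol at B3LYP-D3(BJ)/def2-SVP, 13.9 kcal/mol at B3LYP-D3(BJ)/6-31G(d), 19.3 kcal/mol at M06-2X/def2-TZVP, 13.4 kcal/mol at PBE0-D3(BJ)/def2-SVP and 19.5 kcal/mol at ωB97M-V/def2-TZVP. The blind forecast of 23.0 kcal/mol for the barrier in free energy (harmonic, 1 atm) above the separated molecules at ωB97M-V/def2-TZVP//B3LYP-D3(BJ)/def2-SVP in the gas phase proved 3.5 kcal/mol too high. For the whole step the calculation gives a reaction energy that comes to -38.4 kcal/mol between the separate, relaxed molecules of the two sides, in free energy (harmonic, 1 atm) at ωB97M-V/def2-TZVP//B3LYP-D3(BJ)/def2-SVP in the gas phase.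

The cost of reaching the saddle point can be split between the two partners. The electronic distortion energy of partner A at B3LYP-D3(BJ)/def2-SVP in the gas phase, 10.6 kcal/mol, is larger than that of partner B, 7.6 kcal/mol. Opposite these two costs stands an electronic interaction energy of -18.0 kcal/mol between the two distorted partners at the transition state at B3LYP-D3(BJ)/def2-SVP in the gas phase.

The frontier orbitals of the partners come next. Partner A has the HOMO of partner A at -5.2 eV at B3LYP-D3(BJ)/def2-SVP and the LUMO of partner A at -1.3 eV at B3LYP-D3(BJ)/def2-SVP. Partner B has the HOMO of partner B at -7.0 eV at B3LYP-D3(BJ)/def2-SVP and the LUMO of partner B at -0.2 eV at B3LYP-D3(BJ)/def2-SVP. The gap from the HOMO of partner B to the LUMO of partner A at B3LYP-D3(BJ)/def2-SVP, 5.8 eV, is larger than the gap from the HOMO of partner A to the LUMO of partner B at B3LYP-D3(BJ)/def2-SVP, 5.0 eV.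

The geometry of the saddle point is the next question, one forming bond at a time. The optimised structure has a C3-C8 distance of 2.65 Å at the transition state. The forecast of 2.45 Å for C3-C8 proved 0.20 Å too short. The partner bond of this pair appears as a C6-C4 distance of 2.15 Å. The forecast of 2.20 Å for C6-C4 proved 0.05 Å too long, which counts as a hit. The path ends with a C3-C8 distance of 1.54 Å at the product end of the path and a C6-C4 distance of 1.56 Å.

How far have the bonds come at the saddle point? Bond orders are Wiberg bond orders in the IAO basis and charges are IAO charges, at B3LYP-D3(BJ)/def2-SVP. The two forming bonds appear as C3-C8 with a bond order of 0.21 at the transition state and C6-C4 with a bond order of 0.40. Among the bonds already present in the partners, the same structure has C8-C4 with a bond order of 1.57, C3-C9 with a bond order of 1.20 and C6-N1 with a bond order of 1.33. Between the partners, partner A has given up 0.04 e of charge at the transition state, and partner B has taken up 0.04 e of charge at the transition state. At the transition state, C3-C8 is less advanced than C6-C4, with a synchronicity of 0.69 at the transition state. Along the path C6-C4 changes before C3-C8, and along the path the bonds change in one stage. In terms of progress, C3-C8 stands at 21% of its change in bond order at the transition state, and C6-C4 stands at 39% of its change in bond order. The two forming bonds have made 30% of their change in bond order on average. The blind forecast that the transition state would be central does not hold: the saddle point is early.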